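The bonds to make and break come straight off the drawing, `Fc1cc(F)cc([C:6]#[N+:1][S-:7])c1.CC(C)(C)[C:8]#[CH:2]>>CC(C)(C)[c:8]1[s:7][n:1][c:6](-c2cc(F)cc(F)c2)[cH:2]1`: C6-C2 and S7-C8 form, and no bond is drawn as breaking. We read the left side atom by atom. C6 carries the aryl ring with its two fluorines and is triply bonded to N1, N1 carries S7, and the formal charges stand as plus on N1 and minus on S7. In the partner, C2 holds a hydrogen and C8 holds the tert-butyl group. On the right, S7, N1, C6, C2 and C8 stand in a five-membered ring. C6-N1 and C2-C8, both drawn triple on the left, are ring bonds there. The step drawn here, read from left to right, is a 1,3-dipolar cycloaddition of a nitrile sulfide to an alkyne.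

Now let us say where our structures come from. The saddle point and the minima on both sides are optimised at B3LYP-D3(BJ)/def2-SVP, and every other level here is a single point on those geometries. That leaves us some questions for the board. How high is the barrier at the geometry's own level? What does going to another level do to that number? And what becomes of the energy of the whole step? For the numbers we agree on this: unless something else is named, an energy here is an electronic energy at B3LYP-D3(BJ)/def2-SVP in the gas phase, and a barrier is counted from the separated molecules.

We take one functional at a time and, inside each, one basis set after another. Staying with the functional of the geometry, in electronic energy in the gas phase, the change from B3LYP-D3(BJ)/def2-SVP to B3LYP-D3(BJ)/def2-TZVP//B3LYP-D3(BJ)/def2-SVP raises the barrier, counted from the separated molecules, by 2.8 kcal/mol. Turning to the other functional, in electronic energy in the gas phase, the change from B3LYP-D3(BJ)/def2-SVP to ωB97X-D/6-311+G(d,p)//B3LYP-D3(BJ)/def2-SVP raises the barrier, counted from the separated molecules, by 6.2 kcal/mol. With its other basis set, in electronic energy in the gas phase, the change from B3LYP-D3(BJ)/def2-SVP to ωB97X-D/def2-TZVP//B3LYP-D3(BJ)/def2-SVP raises the barrier, counted from the separated molecules, by 6.7 kcal/mol.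

Those are the shifts, and now we write the heights themselves beside them, in the same order. We start where the structures were found, with a 6.0 kcal/mol barrier in electronic energy above the separated molecules at B3LYP-D3(BJ)/def2-SVP in the gas phase. Next on the board stands an 8.8 kcal/mol barrier in electronic energy above the separated molecules at B3LYP-D3(BJ)/def2-TZVP//B3LYP-D3(BJ)/def2-SVP in the gas phase. The other functional brings a 12.2 kcal/mol barrier in electronic energy above the separated molecules at ωB97X-D/6-311+G(d,p)//B3LYP-D3(BJ)/def2-SVP in the gas phase. Its second basis set brings a 12.7 kcal/mol barrier in electronic energy above the separated molecules at ωB97X-D/def2-TZVP//B3LYP-D3(BJ)/def2-SVP in the gas phase.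

That leaves the far end of the step, the five-membered ring on the right set against the two molecules on the left. We begin again with the geometry's own level, which has a -82.9 kcal/mol reaction energy in electronic energy between the separate, relaxed molecules of the two sides at B3LYP-D3(BJ)/def2-SVP in the gas phase. Its partner in the same functional has a -79.3 kcal/mol reaction energy in electronic energy between the separate, relaxed molecules of the two sides at B3LYP-D3(BJ)/def2-TZVP//B3LYP-D3(BJ)/def2-SVP in the gas phase. For the other functional we write down a -84.7 kcal/mol reaction energy in electronic energy between the separate, relaxed molecules of the two sides at ωB97X-D/6-311+G(d,p)//B3LYP-D3(BJ)/def2-SVP in the gas phase. The last entry on the board is a -86.4 kcal/mol reaction energy in electronic energy between the separate, relaxed molecules of the two sides at ωB97X-D/def2-TZVP//B3LYP-D3(BJ)/def2-SVP in the gas phase.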